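`C[C:5]([CH:9]=[CH2:2])=[CH2:1].C[CH:7]=[S:4]`

If the same saddle point is taken to other levels of theory, what barrier does each level give for this step?

Begin with the ring in which the bonds change: at the saddle point the reacting atoms form a ring of six atoms, C1, C5, C9, C2, S4 and C7, and the reaction as drawn is `C[C:5]([CH:9]=[CH2:2])=[CH2:1].C[CH:7]=[S:4]>>C[C:5]1=[CH:9][CH2:2][S:4][C@H:7](C)[CH2:1]1`. As drawn, from left to right, this step is a hetero-Diels-Alder reaction of a diene with a thiocarbonyl compound.

Now walk around the ring on the drawing. C1 and C2 are the two methylene ends of the diene, C7 is the carbon of the partner that bears a methyl group, and S4 is its sulfur. C1-C7 forms and C2-S4 forms, and those two new bonds close the ring of the product. C7-S4 drops to a single bond. C1-C5 and C9-C2 each drop to a single bond, and C5-C9 rises to a double bond.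

The saddle point, endo with methyl as the reference group, and the minima on both sides were optimised at B3LYP-D3(BJ)/def2-SVP, and every other level is a single point on those geometries. Two questions stand open. How high is the barrier at each level, and what reaction energy goes with it? How far does each single-point barrier stand from the one at the geometry's own level?

The level is B3LYP-D3(BJ)/def2-SVP in the gas phase and the energies are given in electronic energy, unless something else is named; a barrier is counted from the separated molecules. Starting from the geometry's own level, the calculation finds a barrier of 4.6 kcal/mol in electronic energy above the separated molecules at B3LYP-D3(BJ)/def2-SVP in the gas phase. The step as a whole comes with a -41.8 kcal/mol reaction energy in electronic energy between the separate, relaxed molecules of the two sides at B3LYP-D3(BJ)/def2-SVP in the gas phase.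

Take the basis sets one after another. The first single point brings a barrier of 4.0 kcal/mol in electronic energy above the separated molecules at B3LYP-D3(BJ)/6-31G(d)//B3LYP-D3(BJ)/def2-SVP in the gas phase. Beside it stands a -41.8 kcal/mol reaction energy in electronic energy between the separate, relaxed molecules of the two sides at B3LYP-D3(BJ)/6-31G(d)//B3LYP-D3(BJ)/def2-SVP in the gas phase. Set against B3LYP-D3(BJ)/def2-SVP, B3LYP-D3(BJ)/6-31G(d)//B3LYP-D3(BJ)/def2-SVP moves the barrier, counted from the separated molecules, by 0.6 kcal/mol, which counts as about the same, both in electronic energy in the gas phase.

The next basis set comes in with a barrier of 7.2 kcal/mol in electronic energy above the separated molecules at B3LYP-D3(BJ)/def2-TZVP//B3LYP-D3(BJ)/def2-SVP in the gas phase. For the whole step this single point has a -36.8 kcal/mol reaction energy in electronic energy between the separate, relaxed molecules of the two sides at B3LYP-D3(BJ)/def2-TZVP//B3LYP-D3(BJ)/def2-SVP in the gas phase. Set against B3LYP-D3(BJ)/def2-SVP, B3LYP-D3(BJ)/def2-TZVP//B3LYP-D3(BJ)/def2-SVP raises the barrier, counted from the separated molecules, by 2.6 kcal/mol, both in electronic energy in the gas phase.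

One change of functional remains, on that same basis set. The calculation then yields a barrier of 5.3 kcal/mol in electronic energy above the separated molecules at PBE0-D3(BJ)/def2-TZVP//B3LYP-D3(BJ)/def2-SVP in the gas phase. Its companion for the whole step is a -47.9 kcal/mol reaction energy in electronic energy between the separate, relaxed molecules of the two sides at PBE0-D3(BJ)/def2-TZVP//B3LYP-D3(BJ)/def2-SVP in the gas phase. Set against B3LYP-D3(BJ)/def2-SVP, PBE0-D3(BJ)/def2-TZVP//B3LYP-D3(BJ)/def2-SVP moves the barrier, counted from the separated molecules, by 0.7 kcal/mol, which counts as about the same, both in electronic energy in the gas phase.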